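`C/[N+:8]([CH2-:9])=[CH:3]/[C:5](C)=O.C/[CH:6]=[CH:7]\C(F)(F)F`

What does it do to this ring closure if the acetyl group on C3 gives way to a vinyl group?

Start with the bonds to be made, C3-C6 and C9-C7, and read them off the acetyl member as drawn: `C/[N+:8]([CH2-:9])=[CH:3]/[C:5](C)=O.C/[CH:6]=[CH:7]\C(F)(F)F>>C[N:8]1[CH2:9][C@H:7](C(F)(F)F)[C@H:6](C)[C@@H:3]1[C:5](C)=O`. Both are new bonds, C6-C7 and C3-N8 each drop to a single bond, and the drawing has no bond that goes away entirely. C3 of the dipole meets C6, the alkene carbon with the methyl group, and the methylene end C9 meets C7, the carbon with the trifluoromethyl group. With N8 between C3 and C9, a ring of five atoms closes.

The vinyl member starts from `C=C/[CH:3]=[N+:8](/C)[CH2-:9]`, with the same alkene partner. The group that differs stands directly on C3, an atom that gains a bond. In the acetyl member C3 carries the carbonyl carbon C5; in the vinyl member it carries a carbon of a double bond of its own. Two questions are open. What does the swap do to the barrier? And at the transition state, what becomes of C3-C6, the bond on the atom with the group, and of C9-C7 at the other end of the dipole?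

The setting, unless another is named: electronic energy, ωB97M-V/def2-TZVP//B3LYP-D3(BJ)/def2-SVP, the gas phase, with a barrier measured from the separated molecules. For the swap itself, the calculation finds that going from the acetyl member to the vinyl member lowers the barrier in electronic energy above the separated molecules at ωB97M-V/def2-TZVP//B3LYP-D3(BJ)/def2-SVP in the gas phase by 6.0 kcal/mol, from 3.4 kcal/mol to -2.6 kcal/mol.

Now the transition states. The acetyl member's is exo, with the carbonyl group turned s-cis to the reacting C3-N8 double bond beside it; the vinyl member's is exo, its reacting atoms in a ring of five atoms. Bond orders are Wiberg bond orders in the IAO basis, at B3LYP-D3(BJ)/def2-SVP. Begin with the bond on C3. For that bond, the two members are about the same in the C3-C6 distance and the share of its change in bond order that C3-C6 has made, all at the transition state.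

What of C9-C7, at the other end? C9-C7 at the transition state of the acetyl member, 2.19 Å, is shorter than that bond at the transition state of the vinyl member, 2.36 Å, and the share of its change in bond order that C9-C7 has made at the transition state of the acetyl member, 38%, is larger than that at the transition state of the vinyl member, 26%.

Set the two new bonds beside each other inside each structure. C3-C6 at the transition state of the acetyl member, 2.59 Å, is longer than C9-C7, 2.19 Å, and C9-C7 at the transition state of the vinyl member, 2.36 Å, is shorter than C3-C6, 2.57 Å. By bond order, at the transition state of the vinyl member, C9-C7 and C3-C6 are about equally far along. Along the whole path, the transition state is early in both members.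

Where does each path end, once the ring is closed? In the calculation, the reaction energy in electronic energy between the separate, relaxed molecules of the two sides at ωB97M-V/def2-TZVP//B3LYP-D3(BJ)/def2-SVP in the gas phase for the vinyl member, -69.6 kcal/mol, is lower than that for the acetyl member, -57.0 kcal/mol.

And how does the barrier go with the C9-C7 distance at the transition state?

In this pair the lower barrier in electronic energy above the separated molecules at ωB97M-V/def2-TZVP//B3LYP-D3(BJ)/def2-SVP in the gas phase goes with the longer C9-C7 distance at the transition state.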